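The forecaster could see the structures and the bonds that change. It could not see a single number of the calculation.

What is there to read off the drawing? The reaction is `C=[CH:7][N:3](C)[CH:9](O)[OH:1]>>C/[N:3]=[CH:9]/O.C=[CH:7][OH:1]`. C9 carries O1, a second hydroxyl group and N3. N3 carries a methyl group and C7, and C7 is the inner carbon of a vinyl group. O1 moves from C9 to C7: C7-O1 forms, N3-C7 breaks, C9-O1 breaks, and C9-N3 rises to a double bond. The two products are `C/N=C/O` and `C=CO`. The reacting atoms form a ring of four atoms at the transition state.

How high should the barrier be? The forecaster judged this four-centre shift to be orbitally disfavoured. It reasoned that polar character would lower the cost. It reasoned that the nitrogen lone pair would push O1 off C9, while the second hydroxyl on C9 would donate into the positive fragment. It expected this push to stay limited, because C7 would be a reluctant receiver of oxygen. The forecaster judged the barrier by setting the penalty of the four-membered ring against this ionic help.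

How long should the two bonds to oxygen be at the transition state? The forecaster reasoned that C9-O1 should be stretched beyond a normal single bond, yet stay short enough for the oxygen to reach C7. It expected C7-O1 to be the longer of the two, since attack on C7 should lag the departure of oxygen.

What should the transition state look like? The forecaster concluded that it would be central.

What does the calculation give for the barrier? What follows is electronic energy at M06-2X/def2-TZVP on geometries from B3LYP-D3(BJ)/def2-SVP in the gas phase wherever nothing else is named, with each barrier counted from the minimum at the reactant end of the path. On the geometries optimised at B3LYP-D3(BJ)/def2-SVP, the saddle point's and those of the minima on both sides, the barrier in electronic energy above the minimum at the reactant end of the path in the gas phase comes to 78.5 kcal/mol at B3LYP-D3(BJ)/def2-SVP, 80.1 kcal/mol at ωB97M-V/def2-TZVP and 83.1 kcal/mol at M06-2X/def2-TZVP. The blind forecast of 46.0 kcal/mol for the barrier in electronic energy above the minimum at the reactant end of the path at M06-2X/def2-TZVP//B3LYP-D3(BJ)/def2-SVP in the gas phase lies 37.1 kcal/mol under the calculated value.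

What does the step cost from end to end? The step as a whole comes with a reaction energy in electronic energy between the minima at the two ends of the path at M06-2X/def2-TZVP//B3LYP-D3(BJ)/def2-SVP in the gas phase that comes to 8.1 kcal/mol.

Is there an intermediate on the way? The path runs in one stage.

What happens to the bond that O1 leaves? The optimised structures give C9-O1 measuring 1.40 Å at the reactant end of the path and then C9-O1 measuring 1.81 Å at the transition state. The forecast of 1.88 Å for C9-O1 is 0.07 Å longer than the calculated value and counts as a hit.

And the bond that O1 makes? The optimised ring has C7-O1 measuring 1.56 Å. The forecast of 1.98 Å for C7-O1 is 0.42 Å longer than the calculated value. The guess that C7-O1 would be longer than C9-O1, with attack lagging departure, does not hold.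

What of the bond that nitrogen gives up? Here the structures have N3-C7 measuring 1.40 Å at the reactant end of the path and then N3-C7 measuring 1.69 Å at the transition state.

That leaves the look of the saddle point. By bond order is meant the Wiberg bond order in the IAO basis, by charge the IAO charge, at B3LYP-D3(BJ)/def2-SVP. The ring of four atoms has C7-O1 with a bond order of 0.70 at the transition state, along with N3-C7 with a bond order of 0.64 and C9-O1 with a bond order of 0.45. Its fourth side has C9-N3 with a bond order of 1.19. The bond order of N3-C7 at the transition state, 0.64, is larger than that of C9-O1, 0.45. C7-O1 has made 63% of its change in bond order at the transition state. N3-C7 has made 43% of its change in bond order. C9-O1 has made 53% of its change in bond order. At the transition state, N3-C7 is less advanced than C7-O1. On average the three forming and breaking bonds stand at 53% of their change in bond order at the transition state, with a synchronicity of 0.91 at the transition state. The blind forecast that the transition state would be central holds: this is a central transition state.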